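Bonds to sort out in `COC(=O)[c:3]1nc[cH:6][n:1][n:7]1.CS[C:9]#[CH:4]>>COC(=O)[c:3]1nc[cH:6][cH:4][c:9]1SC.[N:1]#[N:7]`: C3-C9 and C6-C4 have to form, C3-N7 and N1-C6 have to break. Left side: `COC(=O)[c:3]1nc[cH:6][n:1][n:7]1` is a six-membered ring with three nitrogens. The methyl ester group stands on C3, N7 is bonded to C3, N1 is the ring neighbour of N7, and C6 is bonded to N1 and carries a hydrogen. Its partner `[CH:4]#[C:9]SC` is a terminal alkyne: C9 carries the sulfur with its methyl group, C4 carries the hydrogen. So the sulfur-bearing carbon ends up bonded to the ester-bearing carbon. Right side: `COC(=O)[c:3]1nc[cH:6][cH:4][c:9]1SC` is a six-membered ring with one nitrogen, the ester group on C3 and the methylthio group on the neighbouring C9. N1 and N7 leave the ring as `N#N`.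

The step drawn here, read from left to right, is a Diels-Alder reaction of a triazine or pyridazine with an alkyne in which dinitrogen leaves in the same kinetic step. From the saddle point the path followed at this level leads down to the aromatic ring and dinitrogen and passes the bicyclic adduct's geometry without stopping at a minimum.

The saddle point and the minima on both sides were optimised at B3LYP-D3(BJ)/def2-SVP, and the other two levels are single points on those structures. Open questions for later: how high is the barrier at the geometry's own level, what do the two single-point levels give for this saddle point, and what reaction energy comes with each?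

For the numbers, here the level is B3LYP-D3(BJ)/def2-SVP in the gas phase, energies are told in electronic energy and a barrier is measured from the separated molecules, save where something else is named. At the geometry's own level the step has a 13.1 kcal/mol barrier at B3LYP-D3(BJ)/def2-SVP in the gas phase, in electronic energy, above the separated molecules. The first single-point level gives a 21.2 kcal/mol barrier at ωB97M-V/def2-TZVP//B3LYP-D3(BJ)/def2-SVP in the gas phase, in electronic energy, above the separated molecules. The second gives a 22.5 kcal/mol barrier at ωB97X-D/def2-TZVP//B3LYP-D3(BJ)/def2-SVP in the gas phase, in electronic energy, above the separated molecules.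

Now the two ends of the path, products against reactants. The geometry's own level gives a -101.7 kcal/mol reaction energy at B3LYP-D3(BJ)/def2-SVP in the gas phase, in electronic energy, between the separate, relaxed molecules of the two sides. The first single-point level comes with a -103.4 kcal/mol reaction energy at ωB97M-V/def2-TZVP//B3LYP-D3(BJ)/def2-SVP in the gas phase, in electronic energy, between the separate, relaxed molecules of the two sides. For the second, the calculation has a -101.8 kcal/mol reaction energy at ωB97X-D/def2-TZVP//B3LYP-D3(BJ)/def2-SVP in the gas phase, in electronic energy, between the separate, relaxed molecules of the two sides.

What separates each single-point barrier from the barrier at the geometry's own level? From B3LYP-D3(BJ)/def2-SVP to ωB97M-V/def2-TZVP//B3LYP-D3(BJ)/def2-SVP the barrier, counted from the separated molecules, rises by 8.1 kcal/mol; both barriers are in electronic energy in the gas phase. For the second single point, from B3LYP-D3(BJ)/def2-SVP to ωB97X-D/def2-TZVP//B3LYP-D3(BJ)/def2-SVP the barrier, counted from the separated molecules, rises by 9.4 kcal/mol; both barriers are in electronic energy in the gas phase.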